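Here is the reaction, and the bonds to be made and broken are what you want to name by their labels: `C[CH-:8][NH+:1]=[CH2:5].C[CH2:9]O>>C[CH:8]([NH:1][CH3:5])[CH:9](C)O`. A carbon-carbon bond forms, a carbon-hydrogen bond forms, a carbon-hydrogen bond breaks and a carbon-nitrogen double bond becomes a single bond: this step and the other members of its class, steps that start from two molecules, taken from a public data set and computed anew, share this pattern of bonds. For the class it counts which bonds change and which of them share an atom, nothing else in the molecules; no member has more than 10 non-hydrogen atoms.

Which atoms carry those changes? Take the left-hand molecule, `C[CH-:8][NH+:1]=[CH2:5]`: a chain of three heavy atoms, C5, N1 and C8. C5 is a methylene end, doubly bonded to N1. N1 bears one hydrogen and a formal positive charge. C8 bears a formal negative charge, one hydrogen and a methyl group. The partner, `C[CH2:9]O`, is ethanol, and C9 is its carbon with the hydroxyl group and the methyl group; H9 is one of the two hydrogens on C9.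

What has to happen between them? Two bonds form, C9-C8 and C5-H9, and one breaks, C9-H9. C5-N1 drops to a single bond. At the saddle point the reacting atoms C8, N1, C5, H9 and C9 form a ring of five atoms. And what is new in the product, `[CH3:5][NH:1][CH:8](C)[CH:9](C)O`? C8 now bears C9, C5 is a methyl group on N1 with H9 as its third hydrogen, and neither N1 nor C8 carries a formal charge.

One level throughout, B3LYP-D3(BJ)/def2-SVP, gas phase, geometries and harmonic frequencies included; in this class two molecules meet at the saddle point; each barrier is taken from the separated molecules. The energy that vibrations keep at absolute zero, the zero-point energy, differs between starting point and saddle point: that difference is added to the electronic barrier. The electronic barrier of this step, 30.5 kcal/mol, becomes 29.3 kcal/mol with zero-point energy: the correction amounts to -1.2 kcal/mol. -0.9 kcal/mol is the median correction over 64 of the class's steps, and -1.6 kcal/mol to -0.2 kcal/mol holds four in five of them; the step told here lies inside that range. For a further step of the class: its electronic barrier less 0.9 kcal/mol, margin 0.7 kcal/mol: enough in at least four of five counted steps. For this step the median correction gives 29.6 kcal/mol, the computed barrier 29.3 kcal/mol: a gap of 0.3 kcal/mol, inside the margin.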